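As drawn, the diene `[CH2:2]=[CH:9]/[CH:7]=[CH:4]/F` carries a fluorine on its terminal carbon C4, while the other terminus, C2, is an unsubstituted methylene end. The partner `[CH2:8]=[CH:6]C(=O)OCC#N` has an ester group on C6, with a cyanomethyl group on the ester oxygen, and a free methylene end at C8. In the step `F/[CH:4]=[CH:7]/[CH:9]=[CH2:2].N#CCOC(=O)[CH:6]=[CH2:8]>>N#CCOC(=O)[C@@H:6]1[C@@H:4](F)[CH:7]=[CH:9][CH2:2][CH2:8]1` the bonds C2-C8 and C4-C6 are new bonds, so a cyclohexene ring closes. C9-C7 rises to a double bond. C2-C9, C7-C4 and C8-C6 each drop to a single bond. In the product the fluorine on C4 and the ester group on C6 stand on neighbouring ring carbons. The transition state is a ring of six reacting atoms and is exo, with the ester carbonyl group s-cis to the reacting C8-C6 double bond.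

From the structures alone, the forecaster reasoned that the ester group should pull electrons from the alkene while the diene should donate. The fluorine was thought to push and pull at once, so the diene should be slightly less reactive than its unsubstituted parent. The cyanomethyl group was expected to add only a small further pull. For the barrier the forecaster assumed the range usual for an acrylate and a lightly substituted diene. For the reaction energy the forecaster reasoned from the exchange of two pi bonds for two sigma bonds, and it thought that the fluorine and the lost conjugation should trim the release.

A convention comes before any energy: what follows is electronic energy at ωB97M-V/def2-TZVP on geometries from B3LYP-D3(BJ)/def2-SVP in the gas phase wherever nothing else is named, with each barrier counted from the separated molecules. For this saddle point the calculation finds a 15.2 kcal/mol barrier in electronic energy above the separated molecules at ωB97M-V/def2-TZVP//B3LYP-D3(BJ)/def2-SVP in the gas phase. On the height of the saddle point, the blind forecast of 21.0 kcal/mol for the barrier in electronic energy above the separated molecules at ωB97M-V/def2-TZVP//B3LYP-D3(BJ)/def2-SVP in the gas phase was 5.8 kcal/mol too high. The product side lies at a reaction energy of -48.1 kcal/mol in electronic energy between the separate, relaxed molecules of the two sides at ωB97M-V/def2-TZVP//B3LYP-D3(BJ)/def2-SVP in the gas phase. The blind forecast of -39.0 kcal/mol for the reaction energy in electronic energy between the separate, relaxed molecules of the two sides at ωB97M-V/def2-TZVP//B3LYP-D3(BJ)/def2-SVP in the gas phase was 9.1 kcal/mol too high.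

The same saddle point can be quoted in other kinds of energy. With vibrational ground-state terms included, the result is a 17.2 kcal/mol barrier in electronic energy with zero-point energy above the separated molecules at ωB97M-V/def2-TZVP//B3LYP-D3(BJ)/def2-SVP in the gas phase. The thermal step leads to a 16.3 kcal/mol barrier in enthalpy above the separated molecules at ωB97M-V/def2-TZVP//B3LYP-D3(BJ)/def2-SVP in the gas phase. The free energy of activation is the difference in free energy between the transition state and the starting point, and it enters the rate expression of transition state theory. Its harmonic form is a 30.8 kcal/mol barrier in free energy (harmonic, 1 atm) above the separated molecules at ωB97M-V/def2-TZVP//B3LYP-D3(BJ)/def2-SVP in the gas phase. As a shift, going from electronic energy to free energy (harmonic, 1 atm) at B3LYP-D3(BJ)/def2-SVP in the gas phase raises the barrier, counted from the separated molecules, by 15.6 kcal/mol. A different handling of the soft vibrations yields a 31.3 kcal/mol barrier in free energy (low modes after Grimme, 1 atm) above the separated molecules at ωB97M-V/def2-TZVP//B3LYP-D3(BJ)/def2-SVP in the gas phase. Changing the standard state as well leaves a 29.4 kcal/mol barrier in free energy (low modes after Grimme, 1 M) above the separated molecules at ωB97M-V/def2-TZVP//B3LYP-D3(BJ)/def2-SVP in the gas phase.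

The level of theory is the remaining variable: on the geometries optimised at B3LYP-D3(BJ)/def2-SVP, the saddle point's and those of the minima on both sides, the barrier in electronic energy above the separated molecules in the gas phase comes to 7.9 kcal/mol at B3LYP-D3(BJ)/def2-SVP, 12.5 kcal/mol at M06-2X/6-311+G(d,p), 9.9 kcal/mol at M06-2X/6-31G(d), 14.8 kcal/mol at ωB97X-D/6-311+G(d,p) and 15.2 kcal/mol at ωB97M-V/def2-TZVP. Expressed as a shift, set against B3LYP-D3(BJ)/def2-SVP, ωB97X-D/6-311+G(d,p)//B3LYP-D3(BJ)/def2-SVP raises the barrier, counted from the separated molecules, by 6.9 kcal/mol, both in electronic energy in the gas phase.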